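Take this step and read it with me: `C[Si](C)(C)[C:6]1=[CH:5]CCC[C@@H:4]1[N:8]=[N+:3]=[N-:7]>>C[Si](C)(C)[C:6]1=[CH:4]CCC[C@H:5]1[N:7]=[N+:3]=[N-:8]`. The ring has six carbon atoms. What sits on the reacting atoms? On the left, C4 carries one hydrogen and the azide group, attached through N8. Next to it stands C6, which carries the trimethylsilyl group and is double-bonded to C5, and C5 carries one hydrogen. On the right, the azide group sits on C5, attached through N7. So N8-C4 breaks and N7-C5 forms, while C6-C5 drops to a single bond and C4-C6 rises to a double bond. The step drawn here, read from left to right, is a [3,3]-sigmatropic shift of an allylic azide (Winstein rearrangement). The two sides of this step are mirror images of one molecule, which a drawing without stereo marks does not show: the step is degenerate.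

How high is the barrier of this shift? And when a colleague quotes you that height, which number is it? Begin with the convention: barriers are counted from the reactant at its lowest located minimum; unless something else is named they are given in electronic energy, in the gas phase, at ωB97M-V/def2-TZVP//B3LYP-D3(BJ)/def2-SVP. On that footing the calculation gives a barrier in electronic energy above the reactant at its lowest located minimum at ωB97M-V/def2-TZVP//B3LYP-D3(BJ)/def2-SVP in the gas phase that comes to 27.0 kcal/mol.

Now walk through the kinds of energy. What happens with zero-point energy? You then have a barrier in electronic energy with zero-point energy above the reactant at its lowest located minimum at ωB97M-V/def2-TZVP//B3LYP-D3(BJ)/def2-SVP in the gas phase that comes to 25.6 kcal/mol. Going from electronic energy to electronic energy with zero-point energy at B3LYP-D3(BJ)/def2-SVP in the gas phase lowers the barrier, counted from the reactant at its lowest located minimum, by 1.4 kcal/mol.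

The enthalpy of activation is the difference in enthalpy between the saddle point and the reactant, with zero-point and thermal energy included. For this step you find a barrier in enthalpy above the reactant at its lowest located minimum at ωB97M-V/def2-TZVP//B3LYP-D3(BJ)/def2-SVP in the gas phase that comes to 25.4 kcal/mol. Going from electronic energy to enthalpy at B3LYP-D3(BJ)/def2-SVP in the gas phase lowers the barrier, counted from the reactant at its lowest located minimum, by 1.6 kcal/mol.

Free energy comes next, and here you meet a barrier in free energy (harmonic, 1 atm) above the reactant at its lowest located minimum at ωB97M-V/def2-TZVP//B3LYP-D3(BJ)/def2-SVP in the gas phase that comes to 26.3 kcal/mol. Going from electronic energy to free energy (harmonic, 1 atm) at B3LYP-D3(BJ)/def2-SVP in the gas phase moves the barrier, counted from the reactant at its lowest located minimum, by 0.7 kcal/mol, which counts as about the same. What if the low modes are treated after Grimme? The saddle point then stands at a barrier in free energy (low modes after Grimme, 1 atm) above the reactant at its lowest located minimum at ωB97M-V/def2-TZVP//B3LYP-D3(BJ)/def2-SVP in the gas phase that comes to 26.0 kcal/mol. And the standard state? Change it in the harmonic treatment and you have a barrier in free energy (harmonic, 1 M) above the reactant at its lowest located minimum at ωB97M-V/def2-TZVP//B3LYP-D3(BJ)/def2-SVP in the gas phase that comes to 26.3 kcal/mol. Change it with the low modes after Grimme and you arrive at a barrier in free energy (low modes after Grimme, 1 M) above the reactant at its lowest located minimum at ωB97M-V/def2-TZVP//B3LYP-D3(BJ)/def2-SVP in the gas phase that comes to 26.0 kcal/mol.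

Now return to electronic energy, keep the geometries and change the level. On the geometries optimised at B3LYP-D3(BJ)/def2-SVP, the saddle point's and those of the minima on both sides, the barrier in electronic energy above the reactant at its lowest located minimum in the gas phase comes to 23.7 kcal/mol at B3LYP-D3(BJ)/def2-SVP, 21.1 kcal/mol at B3LYP-D3(BJ)/6-31G(d), 27.5 kcal/mol at M06-2X/6-311+G(d,p), 30.6 kcal/mol at ωB97X-D/def2-SVP and 27.0 kcal/mol at ωB97M-V/def2-TZVP. How does each level stand against the one that made the geometries? Set against B3LYP-D3(BJ)/def2-SVP, B3LYP-D3(BJ)/6-31G(d)//B3LYP-D3(BJ)/def2-SVP lowers the barrier, counted from the reactant at its lowest located minimum, by 2.6 kcal/mol, both in electronic energy in the gas phase. In the next case, set against B3LYP-D3(BJ)/def2-SVP, M06-2X/6-311+G(d,p)//B3LYP-D3(BJ)/def2-SVP raises the barrier, counted from the reactant at its lowest located minimum, by 3.8 kcal/mol, both in electronic energy in the gas phase. And in the last case, set against B3LYP-D3(BJ)/def2-SVP, ωB97X-D/def2-SVP//B3LYP-D3(BJ)/def2-SVP raises the barrier, counted from the reactant at its lowest located minimum, by 6.9 kcal/mol, both in electronic energy in the gas phase.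

Where does the step lead? The step ends with a reaction energy of 0.0 kcal/mol in electronic energy between the minima at the two ends of the path at ωB97M-V/def2-TZVP//B3LYP-D3(BJ)/def2-SVP in the gas phase. The path shows a reaction energy of 0.0 kcal/mol in electronic energy between the minima at the two ends of the path at B3LYP-D3(BJ)/def2-SVP in the gas phase.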